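`[CH2:6]=[O+:1][O-:5].C[OH:3]`

A methylene group sits on C6 of `[CH2:6]=[O+:1][O-:5]`, at one end of a chain of three heavy atoms, with a positive charge drawn on the middle oxygen, O1, and a negative charge on the end oxygen, O5. A methyl group sits on O3 of the methanol molecule `C[OH:3]`, and O3 carries the hydrogen H3. The whole reaction as drawn is `[CH2:6]=[O+:1][O-:5].C[OH:3]>>C[O:3][CH2:6][O:1][OH:5]`. As drawn, from left to right, this step is an addition of the O-H bond of a single water or alcohol molecule across a carbonyl oxide, computed in the gas phase. The two molecules on the left become the single molecule `C[O:3][CH2:6][O:1][OH:5]`, methoxymethyl hydroperoxide. C6-O3 forms, joining the methanol oxygen to the methylene carbon. H3 passes from one oxygen to another: O3-H3 breaks and O5-H3 forms, and O5 ends the product chain as a hydroxyl group. C6-O1, drawn double on the left, drops to a single bond. C6 carries two oxygens on the right, O3 and O1. Both formal charges of the left side, on O1 and O5, are gone on the right, where every atom is drawn neutral. The geometries, the harmonic frequencies and the energies all come from one level, B3LYP-D3(BJ)/def2-SVP in the gas phase; the class is one in which two molecules become one; both reaction energies are taken between the separate, relaxed molecules of the two sides, the reactant side's energy being taken off the product side's. The electronic reaction energy of this step, -55.4 kcal/mol, becomes -51.4 kcal/mol with zero-point energy: the correction amounts to +4.0 kcal/mol. Joining two molecules into one turns part of their free motion into vibrations; each vibration holds zero-point energy even at absolute zero, and the product side carries more of that energy. For the 22,029 computed steps of whatever class in which two molecules become one, the largest with 28 non-hydrogen atoms, the middle one of the corrections is +4.5 kcal/mol; four in five stay between +3.4 kcal/mol and +5.6 kcal/mol; without a class to go by, the estimate is the electronic reaction energy plus 4.5 kcal/mol, give or take 1.1 kcal/mol. That margin comes from the classes counted, most of them cycloadditions, and holds less often outside them. In this one class 95 steps are counted: median correction +3.7 kcal/mol, four fifths of them between +2.9 kcal/mol and +4.9 kcal/mol; this step lies inside that range. With the class known, add 3.7 kcal/mol to a further step's electronic reaction energy to get the one with zero-point energy, with a margin of 1.2 kcal/mol, that range's farthest reach from its median; it is the correction's spread that the margin measures: how accurate the reaction energy is at this level is another matter. On this step, by the count of molecules alone, -55.4 kcal/mol plus 4.5 kcal/mol gives -50.9 kcal/mol, 0.5 kcal/mol from the computed -51.4 kcal/mol: inside the count's margin of 1.1 kcal/mol. The class's rule, worked likewise: -55.4 kcal/mol plus 3.7 kcal/mol gives -51.7 kcal/mol, 0.3 kcal/mol from the computed -51.4 kcal/mol, inside the class's margin of 1.2 kcal/mol; here the class's rule comes nearer.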